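We begin with the neighbours of a single bond on this drawing: `[CH3:10][c:6]1[c:3]([cH:7]nn1C)-[c:8]1[c:9]([NH2:5])nn2ccc(-c3cc(C(F)(F)F)c4C(N(Cc4c3)[C@@H](C)C3CC3)=O)[n:1][c:2]12`. Around C3-C8, C6 bears a methyl group, C7 bears a hydrogen, C9 bears an amino group and C2 belongs to a fused ring. The origin of the structures and energies is OrbMol v2 (a neural network potential).

On the board we mark the two partners. C3 belongs to a pyrazole ring whose ring nitrogen beside C6 carries a methyl group. C8 belongs to a five-membered ring that shares C2 and a nitrogen with a six-membered ring, and N1 sits in that six-membered ring, bonded directly to C2. H10 belongs to the methyl group on C6, H7 sits on C7, and H5 sits on the amino group at C9. The benzene ring with its trifluoromethyl group, the fused lactam and the cyclopropyl-bearing side chain hang from the far edge of the six-membered ring, and we leave them aside.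

The step is the passage of two linked aromatic rings through a common plane. In the flat form C6 lines up with C2, and C7 with C9.

The drawing leaves several questions open. How far does one ring turn against the other at each stage? How near do H10 and N1 come, and how near do H7 and H5? Do the bond C3-C8 and the angle at C3 give way during the passage? What does the passage cost, and where does the molecule land?

We read the geometry first. In the form it leaves the twist of one ring against the other is about 45°, at the saddle point 5°, in the form it reaches about 50°. The torsion C6-C3-C8-C9 is 174° at the saddle point. At the transition state, where C6 meets C2, H10···N1 is down to 2.62 Å. At the transition state, where C7 meets C9, H7···H5 is down to 1.92 Å. C3-C8 stands at 1.47 Å at the saddle point, against 1.46 Å in the form it leaves and 1.46 Å in the form it reaches. The angle C7-C3-C8 reads 126° at the saddle, against 128° in the form it leaves and 128° in the form it reaches.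

The potential was trained to match ωB97M-V/def2-TZVPD. With the shape on the board, we turn to the energies. Barriers count from the starting minimum, in gas-phase electronic energy. The passage costs a 5.6 kcal/mol barrier. A single initial conformer lies behind the barrier. The second minimum sits 1.0 kcal/mol above the first. From there the molecule faces a return barrier of 4.6 kcal/mol. A second flat form, C6 beside C9, was left out.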